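A: Both paths start from `CC(C)C1([N+](=O)[O-])CCCC1`, a five-membered ring with a nitro group and an isopropyl group on the same ring carbon. They differ in the hydrogen that leaves.

B: Show me the atoms.

A: On the methine hydrogen path the hydrogen comes from the isopropyl group: `C[CH:8](C)[C:11]1([N+:6](=[O:4])[O-:7])CCCC1>>C[C:8](C)=[C:11]1CCCC1.[N:6](=[O:4])[OH:7]`. C8 carries two methyl groups and H8, and it is bonded to C11, the ring carbon that holds the nitro group.

B: And the rival?

A: The methylene hydrogen path reaches into the ring instead: `CC(C)[C:11]1([N+:6](=[O:4])[O-:7])CCC[CH2:3]1>>CC(C)[C:11]1=[CH:3]CCC1.[N:6](=[O:4])[OH:7]`. C3 is a ring neighbour of C11 and carries two hydrogens, of which H3 is the one that goes.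

B: What do the two share?

A: Each path breaks two bonds and forms one. C11-N6 breaks on both, and O7 of the nitro group takes up the hydrogen, giving `O=NO` as the small product.

B: And the differences, bond by bond?

A: On the methine hydrogen path H8-C8 breaks, H8-O7 forms, and C8-C11 rises to a double bond, which gives `C[C:8](C)=[C:11]1CCCC1` with the double bond leaving the ring. On the methylene hydrogen path H3-C3 breaks, H3-O7 forms, and C3-C11 rises to a double bond, which gives `CC(C)C1=CCCC1` with the double bond inside the ring.

B: Then the open questions are these. How far has each bond come at each transition state? How high is each barrier? Where do the two transition states differ?

A: Bonds come first. The bond orders are of Wiberg's kind, in the IAO basis and the charges are IAO charges, at B3LYP-D3(BJ)/def2-SVP. Following the hydrogen on the isopropyl side, H8-O7 has made 45% of its change in bond order at the transition state of the methine hydrogen path, and H8-C8 has made 52% of its change in bond order.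

B: And the hydrogen on the ring side?

A: There, H3-O7 has made 50% of its change in bond order at the transition state of the methylene hydrogen path, and H3-C3 has made 56% of its change in bond order.

B: Now the heights, from the common zero.

A: Energies are given in electronic energy at ωB97M-V/def2-TZVP//B3LYP-D3(BJ)/def2-SVP in the gas phase and a barrier is counted from the reactant at its lowest located minimum, unless something else is named. For these two saddle points, from the methylene hydrogen path to the methine hydrogen path the barrier in electronic energy above the reactant at its lowest located minimum at ωB97M-V/def2-TZVP//B3LYP-D3(BJ)/def2-SVP in the gas phase goes up by 2.8 kcal/mol, from 42.0 kcal/mol to 44.8 kcal/mol.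

B: And the verdict on the fork?

A: The methylene hydrogen path is favoured over the methine hydrogen path, of the paths computed.

B: Where do the transition states differ? Take C11-N6, the bond that both paths break, and set it beside the bonds to the moving hydrogen.

A: At the transition state of the methylene hydrogen path, C11-N6 is further along than H3-O7, and at the transition state of the methylene hydrogen path, H3-C3 is less advanced than C11-N6.

B: And on the methine hydrogen path?

A: At the transition state of the methine hydrogen path, H8-O7 is less advanced than C11-N6, and C11-N6 is further along than H8-C8 at the transition state of the methine hydrogen path.

B: What about the shared core, the atoms of the leaving group and the ring carbon that holds it?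

A: The two paths are about the same in the share of its change in bond order that C11-N6 has made, the charge on C11, the charge on N6 and the charge on O7, all at the transition state.

B: That leaves the carbon giving up its hydrogen, and the hydrogen itself. What charges do they carry?

A: On the ring side the calculation has C3 with a charge of -0.29 e at the transition state of the methylene hydrogen path, beside H3 with a charge of 0.27 e. On the isopropyl side it has C8 with a charge of -0.13 e at the transition state of the methine hydrogen path, beside H8 with a charge of 0.27 e.

B: Do the two alkenes differ once the products stand apart?

A: The reaction energy in electronic energy between the separate, relaxed molecules of the two sides at ωB97M-V/def2-TZVP//B3LYP-D3(BJ)/def2-SVP in the gas phase on the methylene hydrogen path, 20.2 kcal/mol, and that on the methine hydrogen path, 19.9 kcal/mol, are about the same.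

B: One more look, at the barriers from the level of the optimised geometries.

A: There, the barrier in electronic energy above the reactant at its lowest located minimum at B3LYP-D3(BJ)/def2-SVP in the gas phase on the methylene hydrogen path, 40.0 kcal/mol, is lower than that on the methine hydrogen path, 41.6 kcal/mol.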